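`CC[C:6]#[N+:2][CH2-:5].N#CC[CH:9]=[CH2:7]`

Two molecules meet here, and the groups on their reacting atoms can be read from the drawing. In the partner on the left, three atoms form a chain. C6 carries an ethyl group and is drawn with a triple bond to nitrogen. N2 bears the formal positive charge, and C5, a methylene end joined to N2, bears the formal negative charge. In the partner on the right, the reacting atoms are the two alkene carbons. C7 is a terminal methylene, and C9 carries a methylene group that bears a cyano group. The reaction as drawn is `CC[C:6]#[N+:2][CH2-:5].N#CC[CH:9]=[CH2:7]>>CC[C:6]1=[N:2][CH2:5][CH2:7][C@@H:9]1CC#N`. As drawn, from left to right, this step is a 1,3-dipolar cycloaddition of a nitrile ylide to an alkene.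

Two bonds form: C6-C9 joins one end of the chain to the substituted alkene carbon, and C5-C7 joins the other end to the terminal one. C9-C7 drops to a single bond. The drawn product contains a five-membered ring with one nitrogen and carries no formal charges. In that ring, the ethyl group stays on C6, which keeps a double bond to nitrogen, and the cyano-bearing group stays on C9, the neighbour of C6. C5 and C7 are ring methylene groups, each bonded to the other.

Following the path calls for two conventions. What follows is electronic energy at B3LYP-D3(BJ)/def2-SVP in the gas phase, with each barrier counted from the complex of the two partners, wherever nothing else is named. The charges are IAO charges and the bond orders are of Wiberg's kind, in the IAO basis.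

The atoms to watch are the pairs C6 and C9, and C5 and C7. Once 1% of the stretch of the path in which the bonds change lies behind, the electronic energy at B3LYP-D3(BJ)/def2-SVP in the gas phase has come to 2.9 kcal/mol above the complex of the two partners; C6-C9 measures 2.83 Å (bond order 0.05), C5-C7 measures 3.01 Å (0.05).

Where does the transition state lie? The transition state is reached at 42% of the stretch of the path in which the bonds change. What do C6-C9 and C5-C7 measure at that saddle point? Once 42% of the stretch of the path in which the bonds change lies behind, the electronic energy at B3LYP-D3(BJ)/def2-SVP in the gas phase has come to 7.1 kcal/mol above the complex of the two partners; C6-C9 measures 2.44 Å (bond order 0.23), C5-C7 measures 2.46 Å (0.25).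

How high is the climb to it? The calculation finds a barrier that comes to 7.1 kcal/mol above the complex of the two partners, in electronic energy at B3LYP-D3(BJ)/def2-SVP in the gas phase. Beside it stands a barrier that comes to 8.8 kcal/mol above the complex of the two partners, in electronic energy at ωB97M-V/def2-TZVP//B3LYP-D3(BJ)/def2-SVP in the gas phase.

How far have the bond changes come at the transition state? Judged by how far the bond changes have come at the transition state, 25% on average (under 40% early, over 60% late), the transition state is early; the per cent of the stretch says where it lies on the way, which is another measure. The path runs in one stage.

The atoms to read once again are those of C6-C9 and C5-C7. Once 98% of the stretch of the path in which the bonds change lies behind, the electronic energy at B3LYP-D3(BJ)/def2-SVP in the gas phase has come to 47.8 kcal/mol below the complex of the two partners; C6-C9 measures 1.79 Å (bond order 0.88), C5-C7 measures 1.60 Å (0.96). At 98% of that stretch the path is not yet at its end: the energy there lies 17.9 kcal/mol above the minimum at the product end of the path. The calculation gives a -65.7 kcal/mol reaction energy between the minima at the two ends of the path, in electronic energy at B3LYP-D3(BJ)/def2-SVP in the gas phase.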